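Two bonds have to be made in `CC[C:1]#[N+:3][CH2-:7].CCC/[CH:9]=[CH:8]/C>>CCC[C@@H:9]1[C:1](CC)=[N:3][CH2:7][C@H:8]1C`: C1-C9 and C7-C8. None is drawn as breaking. C9-C8 drops to a single bond. The triple bond between carbon and nitrogen in `[CH2-:7][N+:3]#[C:1]CC` appears as a double bond in the product. The formal charges drawn on N3 and C7 are gone from the product. C7 is the methylene end of the reactant, and its new bond goes to C8, the alkene carbon that carries the methyl group. C1 carries the ethyl group, and its new bond goes to C9, the alkene carbon that carries the propyl group. The product holds a five-membered ring with one nitrogen atom. The step drawn here, read from left to right, is a 1,3-dipolar cycloaddition of a nitrile ylide to an alkene.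

How high is the barrier to this ring? From which point is the height counted? What becomes of the height when the energy method changes on one fixed set of structures?

Throughout, unless something else is named, barriers are counted from the separated molecules and given in electronic energy, in the gas phase, at ωB97M-V/def2-TZVP//B3LYP-D3(BJ)/def2-SVP. For the two molecules meeting here, the calculation finds a barrier that comes to 8.6 kcal/mol in electronic energy above the separated molecules at ωB97M-V/def2-TZVP//B3LYP-D3(BJ)/def2-SVP in the gas phase. The separated molecules are one possible zero. The two molecules also form a complex, the minimum at the reactant end of the path, and this minimum is a starting point of its own. The same saddle point then carries a barrier that comes to 13.0 kcal/mol in electronic energy above the complex of the two partners at ωB97M-V/def2-TZVP//B3LYP-D3(BJ)/def2-SVP in the gas phase. How far apart do the two zeros lie? Counted from the complex of the two partners the barrier in electronic energy at B3LYP-D3(BJ)/def2-SVP in the gas phase is 5.3 kcal/mol higher than counted from the separated molecules. One caution: in a basis of this size each partner borrows the other's basis functions once the two are close, which lowers the complex and the transition state by a few kcal/mol against the separated molecules (basis-set superposition).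

The energy method is the next thing to vary. The saddle point and the minima stay as they are, and only the energy evaluated on them changes. One set of structures, the saddle point and the minima on both sides as optimised at B3LYP-D3(BJ)/def2-SVP, gives a barrier in electronic energy above the separated molecules in the gas phase of 5.8 kcal/mol at B3LYP-D3(BJ)/def2-SVP, 8.0 kcal/mol at M06-2X/6-311+G(d,p), 9.2 kcal/mol at M06-2X/def2-TZVP, 8.6 kcal/mol at ωB97X-D/6-311+G(d,p) and 8.6 kcal/mol at ωB97M-V/def2-TZVP. Each of these numbers can be set against the one from the method that produced the geometries. One by one, in electronic energy in the gas phase, the change from B3LYP-D3(BJ)/def2-SVP to M06-2X/6-311+G(d,p)//B3LYP-D3(BJ)/def2-SVP raises the barrier, counted from the separated molecules, by 2.2 kcal/mol. Next, in electronic energy in the gas phase, the change from B3LYP-D3(BJ)/def2-SVP to M06-2X/def2-TZVP//B3LYP-D3(BJ)/def2-SVP raises the barrier, counted from the separated molecules, by 3.4 kcal/mol. Likewise, in electronic energy in the gas phase, the change from B3LYP-D3(BJ)/def2-SVP to ωB97X-D/6-311+G(d,p)//B3LYP-D3(BJ)/def2-SVP raises the barrier, counted from the separated molecules, by 2.8 kcal/mol.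

The two ends of the path remain to be compared. The step has a -64.7 kcal/mol reaction energy in electronic energy between the minima at the two ends of the path at B3LYP-D3(BJ)/def2-SVP in the gas phase. It also has a -72.7 kcal/mol reaction energy in electronic energy between the minima at the two ends of the path at ωB97M-V/def2-TZVP//B3LYP-D3(BJ)/def2-SVP in the gas phase.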